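`CC(C)(C)[C@H]1CS([C@@H](S(=O)(C1)=O)c1cc(c[c:8]c1OC[CH:9]=[CH2:2])[N+]([O-])=O)(=O)=O`

How close do C2 and C8 stand at the transition state of this ring closure, and what does reaching that structure cost? Let us put the step on the board: `CC(C)(C)[C@H]1CS([C@@H](S(=O)(C1)=O)c1cc(c[c:8]c1OC[CH:9]=[CH2:2])[N+]([O-])=O)(=O)=O>>C1[C@H](C(C)(C)C)CS(=O)(=O)[C@@H](c2c3[c:8]([CH2:2][CH:9]CO3)cc(c2)[N+](=O)[O-])S1(=O)=O`. What happens here is a closure of a six-membered ring by an aryl radical at an allyl group.

We read the drawing slowly. C8 is the aromatic carbon that bears no hydrogen and carries the unpaired electron. Next to it stands the ring carbon with the ether oxygen, and from that oxygen a methylene group runs to C9, which is double-bonded to the terminal carbon C2. On the other side of the oxygen-bearing carbon sits the ring with two sulfonyl groups and a tert-butyl group, and a nitro group stands meta to C8. One bond forms, C2-C8, and none breaks. C2-C9 becomes a single bond, and in the product the unpaired electron sits on C9.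

Two questions are open. How long is the forming bond at the transition state, and what does C2-C9 look like there? The transition state has a C2-C8 separation of 2.33 Å in the transition state and a C2-C9 distance of 1.35 Å at the saddle point. We place the other two structures beside it. The reactant has a C2-C9 length of 1.32 Å in the path's first minimum. The product has a C2-C9 separation of 1.48 Å at the path's product end and a C2-C8 distance of 1.51 Å at the path's end.

Now the energy: what does this closure cost, and where does the step finish? A neural network potential named OrbMol v2 yielded the geometries and energies. Values are gas-phase free energy (low modes treated after Grimme, at 298 K and 1 atm), measured from the reactant-side minimum. The computation shows a 6.2 kcal/mol barrier for the closure. The step comes out with a -37.8 kcal/mol reaction energy from the first minimum to the last. The path began from a single initial conformer. The potential aims to copy ωB97M-V in def2-TZVPD.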